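`O=[C:3]1[O:5][C@H:8]2[CH:4]=[CH:10][C@:1]1(F)[C:7](C1CC1)=[CH:2]2>>O=[C:3]=[O:5].F[c:1]1[cH:10][cH:4][cH:8][cH:2][c:7]1C1CC1`

`O=[C:3]1[O:5][C@H:8]2[CH:4]=[CH:10][C@:1]1(C(F)(F)F)[C:7](C1CC1)=[CH:2]2>>O=[C:3]=[O:5].FC(F)(F)[c:1]1[cH:10][cH:4][cH:8][cH:2][c:7]1C1CC1`

The two reactions drawn here belong to one class: read from left to right, each is a retro-Diels-Alder loss of carbon dioxide from the bicyclic adduct of a 2-pyrone and an alkyne.

What stays the same in the fluoro member and the trifluoromethyl member is the skeleton of the reactant: a bicyclic lactone whose bridgehead atoms, C1 and C8, are joined by three bridges of two atoms each. One bridge is the ester unit, in which the carbonyl carbon C3 is bonded to C1 and the ring oxygen O5 is bonded to C8. Another is the double bond between C10 and C4, with C10 attached to C1 and C4 attached to C8. The remaining bridge is the double bond between C7 and C2, with C7 attached to C1 and C2 attached to C8. C7 carries a cyclopropyl group in both members.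

Two bonds break in the same step, C1-C3 and C8-O5, and no bond forms between atoms that were unbonded. The bridge of C3 and O5 departs as carbon dioxide, in which O5-C3 rises to a double bond. The carbon atoms C1, C10, C4, C8, C2 and C7 stay joined as a six-membered ring, which is the benzene ring of the second product.

The one group that is changed stands on C1: a fluorine atom in the fluoro member, a trifluoromethyl group in the trifluoromethyl member. C1 is itself a reacting atom, as the carbon that loses its bond to C3. In each product the changed group and the cyclopropyl group occupy neighbouring ring atoms, C1 and C7.

For either member a barrier is the height above the reactant at its lowest located minimum; the numbers compared are electronic energies in the gas phase; both levels use one set of geometries, optimised at B3LYP-D3(BJ)/def2-SVP; no lower barrier is named where the two lie within 1.0 kcal/mol.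

The fluoro member comes to a barrier of 13.0 kcal/mol at B3LYP-D3(BJ)/def2-SVP, the trifluoromethyl member to one of 14.2 kcal/mol; between the two lies a gap of 1.2 kcal/mol, the fluoro member being the lower.

The barriers at ωB97M-V/def2-TZVP are 16.8 kcal/mol for the fluoro member and 19.1 kcal/mol for the trifluoromethyl member, a gap of 2.3 kcal/mol with the fluoro member as the lower.

The fluoro member's barrier moves by +3.8 kcal/mol from B3LYP-D3(BJ)/def2-SVP to ωB97M-V/def2-TZVP, the trifluoromethyl member's by +4.9 kcal/mol; with its sign, as the trifluoromethyl member's barrier less the fluoro member's, the gap reads +1.2 kcal/mol and then +2.3 kcal/mol: a move of 1.1 kcal/mol.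

Over 329 counted pairs, made of 247 reactions of this class, a single barrier moves by a median of 4.9 kcal/mol, the gap of a pair by a median of 0.2 kcal/mol, signs left aside; eight of ten gaps stay within 0.4 kcal/mol; where the gap is called at B3LYP-D3(BJ)/def2-SVP, in 129 pairs, the order holds at ωB97M-V/def2-TZVP in 118, turns in none and is too close to call in 11; the class's count takes in this pair too.

Should a further pair of this class come up, take the gap at B3LYP-D3(BJ)/def2-SVP as the estimate of the gap at ωB97M-V/def2-TZVP, usually to within 0.4 kcal/mol; the barriers themselves move at least twice as far: 4.9 kcal/mol in the median against 0.2 kcal/mol; what is counted is what the change of level does to a pair's gap, not the error of either level.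

With 1.1 kcal/mol, the move of this pair's gap lies beyond the allowance of 0.4 kcal/mol; and the order stands: the lower barrier is the fluoro member's at B3LYP-D3(BJ)/def2-SVP and at ωB97M-V/def2-TZVP.

How often such an estimate holds was counted on some computed cases of the class; for further cases it may hold less often.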